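Start with the groups at the reacting atoms, as the drawing has them: `FC(F)(F)c1ccc([C:9]#[CH:3])cc1.C[S:5][OH:8]>>C[S@:5](/[CH:3]=[CH:9]/c1ccc(C(F)(F)F)cc1)=[O:8]`. What sits on each side of the arrow? On the left you have two molecules. In the alkyne `[CH:3]#[C:9]c1ccc(C(F)(F)F)cc1`, C9 carries a benzene ring with a trifluoromethyl group para to it, and C3 is the terminal carbon, with a hydrogen of its own. In the sulfenic acid `C[S:5][OH:8]`, S5 carries a methyl group and O8 carries H8. On the right you have one molecule, `C[S@@](=O)/C=C/c1ccc(C(F)(F)F)cc1`. As drawn, from left to right, this step is a syn addition of a sulfenic acid to an alkyne over five centres, giving the vinyl sulfoxide.

Which five atoms are meant? They are C3, C9, S5, O8 and H8. Which bonds are new on the product side? C9-H8 forms, and C3-S5 forms, joining the two molecules. And which bond is gone? O8-H8 breaks. What becomes of the bond between the two alkyne carbons? C9-C3 is a triple bond on the left and is drawn double on the right. The sulfur-oxygen bond is drawn single in the acid and double in the product.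

Now look at the new double bond. Each of its carbons bears one hydrogen, and the drawing places S5 and the benzene ring trans across it, which puts S5 and H8 on the same side. You will also see that S5 is drawn as a stereocentre in the product, with one configuration given. The class is one in which two molecules become one; both reaction energies are differences between the separate, relaxed molecules of the two sides, product side less reactant side; a single level serves throughout, B3LYP-D3(BJ)/def2-SVP in the gas phase, for geometries and harmonic frequencies too. This step's reaction energy is -26.4 kcal/mol in electronic energy and -23.7 kcal/mol with zero-point energy: a correction of +2.7 kcal/mol. The correction is a change in zero-point energy, the energy that every vibration keeps even at absolute zero: one molecule made from two has more vibrations than the two had together. Class aside, over 22,029 computed steps in which two molecules become one, none larger than 28 non-hydrogen atoms, the corrections have their median at +4.5 kcal/mol; +3.4 kcal/mol to +5.6 kcal/mol holds four in five; for a step whose class is not counted, that gives: electronic reaction energy plus 4.5 kcal/mol, margin 1.1 kcal/mol. That count is mostly of cycloadditions, though, and a whole class of any kind can lie outside its margin. +2.9 kcal/mol is the median correction of 289 counted steps of this one class; four in five of them lie from +2.7 kcal/mol to +3.1 kcal/mol; the step told here stands at the lower end of that range. The finer rule puts the reaction energy with zero-point energy of a further step of the class at its electronic reaction energy plus 2.9 kcal/mol, margin 0.2 kcal/mol (how far that range reaches from its median); what the margin covers is the correction's spread, not the error of a reaction energy. Here the rule by the count of molecules yields -21.9 kcal/mol and the calculation -23.7 kcal/mol: a gap of 1.8 kcal/mol, outside that rule's margin of 1.1 kcal/mol. Worked with the class's median, -26.4 kcal/mol plus 2.9 kcal/mol comes to -23.5 kcal/mol, 0.2 kcal/mol from the computed -23.7 kcal/mol, inside the class's margin of 0.2 kcal/mol; on this step the class's rule is the closer of the two.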